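`Cc1ccc([C:4](=O)[O:1]/[CH:8]=[CH:5]\[CH:9]=[N:7]\C)cc1`

The carbonyl carbon C4 of `Cc1ccc([C:4](=O)[O:1]/[CH:8]=[CH:5]\[CH:9]=[N:7]\C)cc1` carries a para-methylphenyl ring and is bound to O1. Nitrogen N7 carries a methyl group and is double-bonded to C9. Three carbons, C8, C5 and C9, link O1 to N7, and C8 and C5 share a double bond. The reaction as drawn is `Cc1ccc([C:4](=O)[O:1]/[CH:8]=[CH:5]\[CH:9]=[N:7]\C)cc1>>Cc1ccc([C:4](=O)[N:7](C)/[CH:9]=[CH:5]\[CH:8]=[O:1])cc1`.

As drawn, from left to right, this step is a 1,5-shift of an acyl group from oxygen to nitrogen.

Which bonds change? N7-C4 forms and O1-C4 breaks. C8-O1 rises to a double bond, C9-C5 rises to a double bond, N7-C9 drops to a single bond and C5-C8 drops to a single bond.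

How high should the climb be? The forecaster judged the methylated imine nitrogen a reasonable but not strong nucleophile. It reasoned that conjugation with the para-methylphenyl ring deactivated C4. It thought that the cis geometry of the chain would hold N7 near C4. The forecaster argued that passing through a tetrahedral carbon would still cost energy.

Where should the step end? The forecaster expected the product to be clearly favored. It reasoned that an ester would become an amide with better delocalization of the nitrogen lone pair. It argued that the new aldehyde would gain from a carbon-oxygen double bond stronger than the carbon-nitrogen one. It thought that enaminone-like conjugation would add further stabilization.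

What does the calculation give for the climb? The level is ωB97M-V/def2-TZVP//B3LYP-D3(BJ)/def2-SVP in the gas phase and the energies are given in electronic energy, unless something else is named; a barrier is counted from the reactant at its lowest located minimum. The saddle point stands at a barrier in electronic energy above the reactant at its lowest located minimum at ωB97M-V/def2-TZVP//B3LYP-D3(BJ)/def2-SVP in the gas phase that comes to 15.3 kcal/mol. The blind forecast of 26.0 kcal/mol for the barrier in electronic energy above the reactant at its lowest located minimum at ωB97M-V/def2-TZVP//B3LYP-D3(BJ)/def2-SVP in the gas phase came out 10.7 kcal/mol too high.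

Where does the count start? Two starting points stand open: the reactant at its lowest located minimum and the minimum at the reactant end of the path. The same saddle point also has a barrier in electronic energy above the minimum at the reactant end of the path at ωB97M-V/def2-TZVP//B3LYP-D3(BJ)/def2-SVP in the gas phase that comes to 10.2 kcal/mol.

What does the choice of level do? The barrier in electronic energy above the reactant at its lowest located minimum in the gas phase, always with the saddle point and the minima on both sides as optimised at B3LYP-D3(BJ)/def2-SVP, comes to 13.6 kcal/mol at B3LYP-D3(BJ)/def2-SVP, 15.4 kcal/mol at M06-2X/6-311+G(d,p), 16.7 kcal/mol at M06-2X/def2-TZVP and 15.3 kcal/mol at ωB97M-V/def2-TZVP. Set against the level of the geometries, going from B3LYP-D3(BJ)/def2-SVP to M06-2X/6-311+G(d,p)//B3LYP-D3(BJ)/def2-SVP, in electronic energy in the gas phase, raises the barrier, counted from the reactant at its lowest located minimum, by 1.8 kcal/mol. Likewise, going from B3LYP-D3(BJ)/def2-SVP to M06-2X/def2-TZVP//B3LYP-D3(BJ)/def2-SVP, in electronic energy in the gas phase, raises the barrier, counted from the reactant at its lowest located minimum, by 3.1 kcal/mol.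

What does a continuum medium do? Two solvents appear, each with two models. For the one, going from the gas phase to a conductor-like polarizable continuum model of toluene at B3LYP-D3(BJ)/def2-SVP, in electronic energy, lowers the barrier, counted from the reactant at its lowest located minimum, by 1.3 kcal/mol. Its second model adds this: going from the gas phase to the SMD (solvation model based on density) continuum model of toluene at B3LYP-D3(BJ)/def2-SVP, in electronic energy, lowers the barrier, counted from the reactant at its lowest located minimum, by 1.7 kcal/mol. For the other, going from the gas phase to a conductor-like polarizable continuum model of acetonitrile at B3LYP-D3(BJ)/def2-SVP, in electronic energy, lowers the barrier, counted from the reactant at its lowest located minimum, by 2.6 kcal/mol. Again a second model follows, and going from the gas phase to the SMD (solvation model based on density) continuum model of acetonitrile at B3LYP-D3(BJ)/def2-SVP, in electronic energy, lowers the barrier, counted from the reactant at its lowest located minimum, by 2.9 kcal/mol.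

Where does the step lead? The path closes with a -4.1 kcal/mol reaction energy in electronic energy between the minima at the two ends of the path at ωB97M-V/def2-TZVP//B3LYP-D3(BJ)/def2-SVP in the gas phase. It also carries a -5.6 kcal/mol reaction energy in electronic energy between the minima at the two ends of the path at B3LYP-D3(BJ)/def2-SVP in the gas phase. The calculation adds a -3.2 kcal/mol reaction energy in electronic energy between the separate, relaxed molecules of the two sides at ωB97M-V/def2-TZVP//B3LYP-D3(BJ)/def2-SVP in the gas phase. The blind forecast of -12.0 kcal/mol for the reaction energy in electronic energy between the separate, relaxed molecules of the two sides at ωB97M-V/def2-TZVP//B3LYP-D3(BJ)/def2-SVP in the gas phase came out 8.8 kcal/mol too low.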